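A: Here is the drawing. `O=C1COc2c[cH:7][c:8](-[c:5]3[n:3](-[c:11]4[c:2]([F:10])ccc[cH:6]4)[n:4]c(C(F)(F)F)[cH:9]3)cc2N1`

B: Begin at the carbonyl of the six-membered lactam ring. A ring nitrogen sits on one side of that carbonyl, and a methylene leads to a ring oxygen on the other. This ring is fused to a benzene ring that carries C7 and C8. From there, C8-C5 leads into a pyrazole, and the far end of the pyrazole, past C9, holds a trifluoromethyl group. Beside C5 sits N3, then N4. Finally, N3-C11 joins the fluorophenyl ring, and that bond is the moving part.

A: What kind of motion is this?

B: No bond forms or breaks: this is a rotation about the bond linking two aromatic rings, through the flat form.

A: Where do the numbers come from?

B: Both energies and geometries stem from OrbMol v2 (a neural network potential).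

A: Which atoms flank the moving bond?

B: Next to the axis, C5 bears an aryl ring, N4 is bare, C2 bears a fluorine and C6 bears a hydrogen. In the flat form C5 lines up with C6, and N4 with C2.

A: What did the forecaster say?

B: The forecaster saw only the drawing and the motion. The forecaster judged that the fluorophenyl ring could not lie flat at the start, as it would crowd the aryl group on C5 and bring fluorine against the N4 lone pair. Some conjugation between the rings and an offset face-to-edge contact with the neighbouring aryl group were thought to hold the twist short of perpendicular. The forecaster took the flat form in question as the better of the possible arrangements, with the small H6 toward the crowded side and F10 toward the bare N4. Its main cost was judged to be H6 pressing on the ipso carbon of the aryl group, softened but not removed as that group turned away and bent outward. A further cost was the electrostatic repulsion between F10 and the N4 lone pair, only partly repaid by regained conjugation, and the remote trifluoromethyl group was thought to ease it a little. Together these reasons pointed the forecaster to a moderate barrier.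

A: What did the calculation find?

B: The scale is gas-phase electronic energy, from the starting form. On that scale the turn costs an 8.9 kcal/mol barrier. A single starting conformer lies behind the barrier.

A: How did the forecast do on that number?

B: The guess for the barrier, 8.0 kcal/mol, turned out 0.9 kcal/mol too low.

A: How do the two ends compare?

B: End minus start is 0.3 kcal/mol, too little to call one the lower.

A: How far does the ring turn?

B: The angle between the two ring planes reads 0° at the saddle point, against about 75° at the start and about 65° at the end. On the twist at the start the forecaster named 60°, which is about 15° too narrow. At the saddle point the dihedral angle C5-N3-C11-C2 comes to 180°.

A: Which contacts tighten on the way through?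

B: Where C5 passes C6, C8···H6 closes to 2.25 Å at the saddle point. At the saddle point, where N4 meets C2, N4···F10 is down to 2.56 Å.

A: And the length of the moving bond?

B: At the start N3-C11 is 1.42 Å, at the saddle point 1.43 Å, at the end 1.42 Å.

A: Does anything else move?

B: The group joined through C8-C5 turns as well.

A: What stands behind these energies?

B: The potential approximates ωB97M-V with def2-TZVPD.

A: Which passage is left out?

B: The passage with C5 facing C2 was not computed.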